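Two molecules, `CC[N+:1](=[CH2:7])[O-:4]` and `CC(C)[C:2]#[C:6]C`, can combine in two ways, and the difference between the paths lies in which end meets which carbon. In the ethyl-bearing molecule, N1 carries the positive formal charge, is doubly bonded to the methylene carbon C7 and is singly bonded to O4, which carries the negative formal charge. In the other molecule a triple bond joins C2, which bears the isopropyl group, to C6, which bears the methyl group. A ring can close if C7 and O4 each bond to one carbon of that triple bond, and there are two ways of pairing them. Path 1 joins C7 to the methyl-bearing carbon and O4 to the isopropyl-bearing carbon: `CC[N+:1](=[CH2:7])[O-:4].CC(C)[C:2]#[C:6]C>>CC[N:1]1[CH2:7][C:6](C)=[C:2](C(C)C)[O:4]1`. Two bonds form, C7-C6 and O4-C2. Path 2 exchanges the partners: `CC[N+:1](=[CH2:7])[O-:4].CC(C)[C:2]#[C:6]C>>CC[N:1]1[CH2:7][C:2](C(C)C)=[C:6](C)[O:4]1`. Here the two new bonds are C7-C2 and O4-C6. Both products are five-membered rings made up of N1, C7, C2, C6 and O4, with the formal charges gone and a double bond between C2 and C6. In both, C7-N1 drops to a single bond. The two rings are isomers and differ in one respect: the ring carbon attached to O4 bears the isopropyl group in `CCN1CC(C)=C(C(C)C)O1` and the methyl group in `CCN1CC(C(C)C)=C(C)O1`.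

Three questions stand open. How far have the new bonds come at each transition state? How high is each barrier above the separated molecules? Does the choice of pairing leave a mark on the charges at the two carbons of the triple bond?

At each transition state the reacting atoms form a ring of five atoms. For the charges further on, by bond order is meant the Wiberg bond order in the IAO basis, by charge the IAO charge, at B3LYP-D3(BJ)/def2-SVP. The optimised structure for the pairing of C7 with C6 has 2.15 Å for C7-C6 and 2.17 Å for O4-C2 at the transition state of path 1. For the pairing of C7 with C2, the corresponding distances are 2.17 Å for C7-C2 and 2.18 Å for O4-C6 at the transition state of path 2. The transition state is early in both paths.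

How high, then, are the two barriers? For the energies, the level is ωB97M-V/def2-TZVP//B3LYP-D3(BJ)/def2-SVP in the gas phase, the energies are given in electronic energy and a barrier is counted from the separated molecules, unless something else is named. Set side by side, the barrier in electronic energy above the separated molecules at ωB97M-V/def2-TZVP//B3LYP-D3(BJ)/def2-SVP in the gas phase on path 1, 15.1 kcal/mol, and that on path 2, 14.9 kcal/mol, are about the same. Written as a gap, the barrier in electronic energy above the separated molecules at ωB97M-V/def2-TZVP//B3LYP-D3(BJ)/def2-SVP in the gas phase of path 2 and that of path 1 lie 0.2 kcal/mol apart, which counts as about the same. For the choice between the two pairings, path 2 and path 1 lie too close to name a winner.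

Turning to the two isomeric rings, the reaction energy in electronic energy between the separate, relaxed molecules of the two sides at ωB97M-V/def2-TZVP//B3LYP-D3(BJ)/def2-SVP in the gas phase on path 1, -50.1 kcal/mol, and that on path 2, -49.9 kcal/mol, are about the same.

What do the two carbons of the triple bond carry at the saddle point? The calculation places -0.11 e on C6 at the transition state of path 1, beside 0.00 e on C2. The opposite pairing has -0.12 e on C2 at the transition state of path 2 and 0.01 e on C6. For the atoms that meet these carbons, the two paths are about the same in the charge on C7 and the charge on O4, all at the transition state.

How far does the comparison of the barriers hang on the method? The barrier in electronic energy above the separated molecules at B3LYP-D3(BJ)/def2-SVP in the gas phase on path 1, 9.8 kcal/mol, and that on path 2, 10.3 kcal/mol, are about the same.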